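`COC(=O)O[C:2]1=[CH:5][C@H:6](c2ccccc2)[N:1]=[N:9][CH2:8]1>>COC(=O)O[C:2](/[CH:5]=[CH:6]\c1ccccc1)=[CH2:8].[N:1]#[N:9]`

`CCC(=O)[C:2]1=[CH:5][C@H:6](c2ccccc2)[N:1]=[N:9][CH2:8]1>>CCC(=O)[C:2](/[CH:5]=[CH:6]\c1ccccc1)=[CH2:8].[N:1]#[N:9]`

The pair shown is made of two reactions of a single class: each time, from left to right as drawn, a retro-Diels-Alder loss of dinitrogen from a 3,6-dihydropyridazine to a diene.

The single change between the two structures is the group on C2: a methoxycarbonyloxy group in the methoxycarbonyloxy member, a propanoyl group in the propanoyl member. In the methoxycarbonyloxy member, an oxygen atom of the group is bonded to C2; in the propanoyl member, the carbonyl carbon of the group is. The left-hand side of each reaction holds one molecule, a six-membered ring of C2, C5, C6, N1, N9 and C8, with a phenyl group on C6. The right-hand side holds two molecules: an open chain that runs from the methylene end at C8 through C2 and C5 to C6, and dinitrogen, made of N1 and N9. Two bonds break in each member, C6-N1 and C8-N9. C6-C5 rises to a double bond, and C2-C8 rises to a double bond. N9-N1 rises to a triple bond, and C5-C2 drops to a single bond. The changed group stands on C2 on both sides, so it sits on an atom whose bonds change. C8, the carbon end of the broken C8-N9 bond, is its direct neighbour through C2. C6, the carbon end of the broken C6-N1 bond, lies one atom further off, across C5.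

The four numbers rest on the structures optimised at B3LYP-D3(BJ)/def2-SVP, on which the harmonic frequencies are computed at the same level; one definition serves both members: right-hand side less left-hand side, taken between the separate, relaxed molecules of the two sides; what is compared throughout is the reaction energy at B3LYP-D3(BJ)/def2-SVP in the gas phase; two reaction energies within 1.0 kcal/mol of each other are too close to call; otherwise the more negative one is named as the lower; each free energy is that of ideal gases at 1 atm and 298.15 K; both reactions split one molecule into two; the entropy gained with the new free motion enters only the free energy, with a minus sign.

Taken in electronic energy, the reaction energy is -32.3 kcal/mol in the methoxycarbonyloxy member's case and -31.3 kcal/mol in the propanoyl member's; neither is named as the lower, since 1.0 kcal/mol is too close to call.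

The methoxycarbonyloxy member's reaction energy in free energy amounts to -47.0 kcal/mol, the propanoyl member's to -45.6 kcal/mol; the methoxycarbonyloxy member's reaction energy is the lower of the two, by 1.4 kcal/mol.

The difference, the propanoyl member's reaction energy less the methoxycarbonyloxy member's, is what a formal exchange would cost or give: the propanoyl member's reaction forwards together with the methoxycarbonyloxy member's backwards.

As the kind of energy changes, the methoxycarbonyloxy member's reaction energy shifts by -14.7 kcal/mol, the propanoyl member's by -14.3 kcal/mol: the difference goes from +1.0 kcal/mol to +1.4 kcal/mol, a change of 0.4 kcal/mol.

In this class, where 315 pairs of 253 reactions are counted, by size, reaction energies shift by 14.8 kcal/mol in the median and differences change by 0.4 kcal/mol; eight in ten differences change by no more than 0.8 kcal/mol; 240 pairs can be ranked in electronic energy, and in free energy the ranking is unchanged in 216, reversed in none and lost, as too close, in 24; the pairs counted for the class include this pair.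

On a further pair from this class, estimate the difference in free energy by the one in electronic energy; eight times out of ten the two lie within 0.8 kcal/mol; the ranking is kept in 216 of 240 ranked pairs; for a single reaction energy the median shift is 14.8 kcal/mol: at least twice a difference's 0.4 kcal/mol; the 0.8 kcal/mol reflects how the differences scatter, not how accurate the harmonic treatment is.

The rule, applied to this pair, misses by 0.4 kcal/mol, within the 0.8 kcal/mol allowed; the call is too close in electronic energy; in free energy the lower reaction energy belongs to the methoxycarbonyloxy member.

How often such an estimate holds was counted on some computed cases of the class; for further cases it may hold less often.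

With the geometries unchanged, a better level, ωB97M-V/def2-TZVP, gives electronic reaction energies of -36.2 kcal/mol for the methoxycarbonyloxy member and -36.7 kcal/mol for the propanoyl member. In free energy, by the same corrections as above, they become -50.9 kcal/mol for the methoxycarbonyloxy member and -51.0 kcal/mol for the propanoyl member, so there the two reaction energies are too close to rank.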